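How high is the barrier to turning the phenyl ring about its bond to the pyrrole nitrogen? Start with the drawing: `O=C1N/C(=N/c2ccccn2)S/C1=C\c1c[c:7]([CH3:8])[n:10](-[c:3]2[cH:2]ccc[c:6]2[F:1])[c:4]1[CH3:9]`. The moving part is N10-C3, the single bond joining the nitrogen of the five-membered ring to a carbon of the six-membered ring. We ran OrbMol v2, a neural network potential. Now read the atoms on either side of that bond. Next to the axis, C7 bears a methyl group, C4 bears a methyl group, C6 bears a fluorine and C2 bears a hydrogen. What happens here is a biaryl-type turn through the plane. Follow the edges of the rings through the turn. In the flat form C7 lines up with C2, and C4 with C6. One ring bears like groups on both sides of the axis, so a turn in the opposite sense brings the same kinds of group together.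

Before any calculation, a forecaster studied this drawing and reasoned as follows. With the nitrogen lone pair already committed to the aromatic sextet of the pyrrole, it judged conjugation across N10-C3 weak, so it let sterics decide and started the rings nearly perpendicular, tipped a little by a weak pull between the fluorine and the methyl hydrogens. In the flat form it saw both clashes arriving together, methyl against hydrogen on one edge and methyl against fluorine on the other. It then counted the relief: the five-membered ring splays its methyls outward, fluorine is compact, and the exocyclic bond can bend while the angles at C3 open. It set aside the distant thiazolone and imine portion beyond the vinyl link as unimportant to the barrier. Adding the two penalties together, it committed to a moderate figure.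

Here is what the calculation found, beginning with the shape. The angle between the two ring planes reads 6° at the top, against about 70° at the outset and about 65° at the finish. Set that first reading beside the forecast: for the twist at the start the guess was 82°, about 12° too wide. Take the two edges in turn. Where C7 passes C2, the nearest approach is H8···H2 at 1.85 Å. On the edge where C4 faces C6, the closest contact at the top is H9···F1 at 2.21 Å. Further readings sit at the moving bond and around C3. N10-C3 goes from 1.42 Å at the outset to 1.44 Å at the top and to 1.42 Å at the finish. At the outset the angle N10-C3-C6 is 121°, at the top 127°, at the finish 121°. The torsion angle C7-N10-C3-C6 measures -178° at the top. Now to the question you asked.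

All is gas phase and electronic energy, with the start as the zero. The path from the start crosses a saddle point 23.0 kcal/mol above the start. Only one starting conformer was followed. Here is the verdict on the forecast: the guess for the barrier, 14.0 kcal/mol, lay 9.0 kcal/mol too low. Start and end differ by 0.1 kcal/mol and count as level. The potential learned from ωB97M-V/def2-TZVPD.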